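`C=[C:3]1[O:8][C:7](=O)[C@@:1]1(C)C(F)(F)F`

The bonds that have to break are C1-C7 and O8-C3, in `C=[C:3]1[O:8][C:7](=O)[C@@:1]1(C)C(F)(F)F>>C=[C:3]=[C:1](C)C(F)(F)F.O=[C:7]=[O:8]`. The step drawn here, read from left to right, is a loss of carbon dioxide from a 4-alkylidene beta-lactone to an allene. The reactant `C=[C:3]1[O:8][C:7](=O)[C@@:1]1(C)C(F)(F)F` is a four-membered ring of C1, C3, O8 and C7, with the ring oxygen O8 between C3 and C7. C7 carries a carbonyl oxygen outside the ring, and C3 carries a methylene end through an exocyclic double bond. C1 is bonded to C3 and C7, bears a methyl group and a trifluoromethyl group, and is drawn as a stereocentre. Breaking C1-C7 and O8-C3 opens the ring at two opposite edges and gives two fragments. In the fragment that holds C1 and C3, C1-C3 rises to a double bond, and C3 becomes the central carbon of the allene `C=[C:3]=[C:1](C)C(F)(F)F`. There C1 is a doubly bonded end carbon, and the drawing marks no stereocentre at it. In the fragment that holds C7 and O8, C7-O8 rises to a double bond, and C7 becomes the central carbon of `O=C=O`. Barriers are told in electronic energy, at B3LYP-D3(BJ)/def2-SVP; every barrier is taken from the reactant at its lowest located minimum; the geometries are those optimised in the gas phase, and a solvent model enters by single-point energies on them. For this step the calculation gives a barrier of 48.4 kcal/mol in the gas phase and of 45.7 kcal/mol in a conductor-like polarizable continuum model of acetonitrile, a shift of -2.7 kcal/mol with the change of medium. Among the steps counted for the class, 60 in all, the shift of the barrier has -2.1 kcal/mol as its median and -3.6 kcal/mol to -0.5 kcal/mol as the span of eight in ten; this step belongs to those counted and lies within that span. Should a further step of the class come up, take 2.1 kcal/mol off its barrier in the gas phase to estimate the one in the conductor-like model of acetonitrile; the margin that goes with the estimate is 1.6 kcal/mol, the span's greatest distance from the median; that margin is on the change of medium alone; at 1.6 kcal/mol the margin is over half of the median's 2.1 kcal/mol: the rule says which way the barrier shifts rather than how far. On the present step 48.4 kcal/mol less 2.1 kcal/mol comes out at 46.3 kcal/mol, beside 45.7 kcal/mol computed in the conductor-like model of acetonitrile, so that 0.6 kcal/mol lies between the two, inside the margin; had nothing been taken off, 2.7 kcal/mol would lie between the two.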